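`C=[N:7][CH:1]=C.N/[N:3]=[CH:2]/N`

Ring first: at the saddle point the reacting atoms C1, N7, C2 and N3 form a ring of four atoms, in the step `C=[N:7][CH:1]=C.N/[N:3]=[CH:2]/N>>C=[N:7][CH:2](N)[N:3](N)[CH:1]=C`. The steps classed with this one are steps that start from two molecules, taken from a public data set and computed anew; they share one pattern of bonds with it: two carbon-nitrogen bonds form, a carbon-nitrogen bond breaks and a carbon-nitrogen double bond becomes a single bond. The sorting looks at the changing bonds and at which of them share an atom, at nothing beyond in the molecules; the members hold up to 10 non-hydrogen atoms.

Now the two molecules as drawn. `C=[N:7][CH:1]=C` is a chain of four heavy atoms: a methylene end doubly bonded to N7, N7 singly bonded to C1, and C1 doubly bonded to another methylene end. Read from N7, C1 is the inner carbon of a vinyl group, and it carries one hydrogen. The other molecule, `N/[N:3]=[CH:2]/N`, has C2 and N3 joined by a double bond. C2 bears an amino group and one hydrogen; N3 bears an amino group and no hydrogen.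

Around the ring: C2-N7 forms, N3-C1 forms, C1-N7 breaks, and C2-N3 drops to a single bond. Each new bond links a carbon of one molecule to a nitrogen of the other: C2 to the chain's N7, and the chain's C1 to N3. New in the product `C=[CH:1][N:3](N)[CH:2](N)[N:7]=C`: C2 now bears N7, N3, its amino group and its hydrogen, and N3 bears C2, its amino group and the vinyl group.

B3LYP-D3(BJ)/def2-SVP, gas phase, for energies, geometries and harmonic frequencies alike; in this class two molecules meet at the saddle point, and both barriers count from the separated molecules. At absolute zero the vibrations still hold energy, the zero-point energy; its change up to the saddle point corrects the electronic barrier. This step's barrier: 51.6 kcal/mol in electronic energy, 52.9 kcal/mol with zero-point energy; the correction is +1.3 kcal/mol. 102 steps of the class are counted: their median correction is +1.2 kcal/mol, and four of five run from +0.1 kcal/mol to +1.9 kcal/mol; this step's correction lies inside that range. On a further step of the class add 1.2 kcal/mol to the electronic barrier and keep a margin of 1.1 kcal/mol: that held in at least four of five counted steps. Here: 51.6 kcal/mol plus 1.2 kcal/mol makes 52.8 kcal/mol, against 52.9 kcal/mol computed: 0.1 kcal/mol apart, inside the margin.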